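A: Here is the step as drawn: `C[N+:8](=[CH2:6])[CH-:5]/[C:9](C)=[C:2](/F)[CH3:1]>>C[N:8]([CH3:6])/[CH:5]=[C:9](/C)[C:2](F)=[CH2:1]`. The carbon C1 is a methyl group on C2, and C2 also bears the fluorine. C6 is the methylene end, double-bonded to N8, which carries a methyl group and the formal plus charge.

B: And between those two ends?

A: C5 carries the formal minus charge and one hydrogen, and it is bonded to N8 and to C9. C9 bears a methyl group and stands in a double bond to C2.

B: Which bonds have to change?

A: H1-C1 breaks and H1-C6 forms. On the right, C1-C2 and C9-C5 are drawn double, C2-C9 and N8-C6 are drawn single, and the formal charges are gone.

B: What class of step is that?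

A: The step drawn here, read from left to right, is a [1,6] shift of hydrogen from a methyl group, cis to the dipole on the far carbon of the vinyl group, to the methylene end of a vinyl azomethine ylide, giving an N-methyl-1-aminodiene.

B: Then three things are open. How high is the saddle point of this shift? From which starting point does the count run? And how far does the figure move when the level or the medium changes?

A: The energies need a convention: unless something else is named, an energy here is an electronic energy at ωB97M-V/def2-TZVP on geometries from B3LYP-D3(BJ)/def2-SVP in the gas phase and a barrier is counted from the reactant at its lowest located minimum.

B: On that convention, what does the shift of H1 cost?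

A: The calculation finds a barrier that comes to 7.1 kcal/mol in electronic energy above the reactant at its lowest located minimum at ωB97M-V/def2-TZVP//B3LYP-D3(BJ)/def2-SVP in the gas phase.

B: And counted from the minimum at the reactant end of the path?

A: That count yields a barrier that comes to 7.1 kcal/mol in electronic energy above the minimum at the reactant end of the path at ωB97M-V/def2-TZVP//B3LYP-D3(BJ)/def2-SVP in the gas phase.

B: Now hold the geometries and change the method. What comes out?

A: Keeping the structures of the saddle point and of the minima on both sides as B3LYP-D3(BJ)/def2-SVP gave them, the barrier in electronic energy above the reactant at its lowest located minimum in the gas phase is 3.9 kcal/mol at B3LYP-D3(BJ)/def2-SVP, 6.0 kcal/mol at B3LYP-D3(BJ)/def2-TZVP, 6.7 kcal/mol at M06-2X/6-311+G(d,p), 5.0 kcal/mol at M06-2X/6-31G(d) and 7.1 kcal/mol at ωB97M-V/def2-TZVP.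

B: Take two of these against the level of the geometries.

A: Set against B3LYP-D3(BJ)/def2-SVP, B3LYP-D3(BJ)/def2-TZVP//B3LYP-D3(BJ)/def2-SVP raises the barrier, counted from the reactant at its lowest located minimum, by 2.1 kcal/mol; both barriers are in electronic energy in the gas phase. For the other one, set against B3LYP-D3(BJ)/def2-SVP, M06-2X/6-311+G(d,p)//B3LYP-D3(BJ)/def2-SVP raises the barrier, counted from the reactant at its lowest located minimum, by 2.8 kcal/mol; both barriers are in electronic energy in the gas phase.

B: Last, the medium. What does a continuum around the molecule do to the count?

A: Going from the gas phase to a conductor-like polarizable continuum model of acetonitrile at B3LYP-D3(BJ)/def2-SVP, in electronic energy, moves the barrier, counted from the reactant at its lowest located minimum, by 0.1 kcal/mol: the two values count as about the same. With the second model of that solvent, going from the gas phase to the SMD (solvation model based on density) continuum model of acetonitrile at B3LYP-D3(BJ)/def2-SVP, in electronic energy, moves the barrier, counted from the reactant at its lowest located minimum, by 0.0 kcal/mol: the two values count as about the same.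

B: And the other solvent?

A: Going from the gas phase to a conductor-like polarizable continuum model of toluene at B3LYP-D3(BJ)/def2-SVP, in electronic energy, moves the barrier, counted from the reactant at its lowest located minimum, by 0.1 kcal/mol: the two values count as about the same. With its second model, going from the gas phase to the SMD (solvation model based on density) continuum model of toluene at B3LYP-D3(BJ)/def2-SVP, in electronic energy, moves the barrier, counted from the reactant at its lowest located minimum, by 0.1 kcal/mol: the two values count as about the same.

B: Where does the step lead, then?

A: It ends at the neutral product `C=C(F)/C(C)=C\N(C)C`. The step has a reaction energy of -22.3 kcal/mol in electronic energy between the minima at the two ends of the path at B3LYP-D3(BJ)/def2-SVP in the gas phase. The step also has a reaction energy of -25.6 kcal/mol in electronic energy between the minima at the two ends of the path at ωB97M-V/def2-TZVP//B3LYP-D3(BJ)/def2-SVP in the gas phase.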